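Start with the groups that sit on the reacting atoms, as this reaction draws them: `C[N:4]([C:2](c1cccnc1)=[O:1])[Si:7](C)(C)C>>C/[N:4]=[C:2](\c1cccnc1)[O:1][Si:7](C)(C)C`. The step drawn here, read from left to right, is a 1,3-shift of a silyl group from nitrogen to oxygen. What is the reactant? It is an amide of a pyridine ring: the carbonyl carbon C2 carries the ring through one of the ring carbons and is double-bonded to O1. What sits on N4? You find three neighbours there: C2, a methyl group and Si7. And on Si7? Three methyl groups besides N4: a trimethylsilyl group on the amide nitrogen. Which bonds change between the labelled atoms? Si7-N4 breaks, and Si7-O1 forms. C2-O1 drops to a single bond, and N4-C2 rises to a double bond. What is new in the product? O1 now bears the trimethylsilyl group and C2, and N4 bears the methyl group and its double bond to C2. Gas phase, electronic energies, barriers from the reactant at its lowest located minimum; the geometries come from B3LYP-D3(BJ)/def2-SVP. This step's barrier is 16.8 kcal/mol at B3LYP-D3(BJ)/def2-SVP and 16.6 kcal/mol at B3LYP-D3(BJ)/def2-TZVP: it moves by -0.2 kcal/mol. Its class, 185 steps computed alike, has a median of -0.5 kcal/mol for that change, with eight of ten from -0.9 kcal/mol to -0.2 kcal/mol: this step lies at the upper edge of that span. A next step of this class computed alike: its barrier at B3LYP-D3(BJ)/def2-SVP plus the class's median, give or take 0.4 kcal/mol, is what to expect at B3LYP-D3(BJ)/def2-TZVP: it held in eight of ten or more of these steps. For this step the sum of 16.8 kcal/mol and the median is 16.3 kcal/mol; the barrier at B3LYP-D3(BJ)/def2-TZVP is 16.6 kcal/mol, 0.3 kcal/mol away, within the allowance; without the median the distance is 0.2 kcal/mol; here the barrier at B3LYP-D3(BJ)/def2-SVP taken as it is lies nearer than the sum. This step is itself among the 185 steps counted.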